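Student: What happens in this step, and how far does its barrier depend on the kind of calculation used?

Tutor: Start from the groups at the reacting atoms in the step as drawn: `COc1cccc([C:5](=O)[C@@:9]2(C)[CH:1]=[CH:7][CH:4]=[CH:3]2)c1>>COc1cccc([C:5](=O)[C@@H:1]2[C:9](C)=[CH:3][CH:4]=[CH:7]2)c1`. The step drawn here, read from left to right, is a [1,5]-sigmatropic shift of an acyl group around a cyclopentadiene ring.

The reactant, `COc1cccc([C:5](=O)[C:9]2(C)[CH:1]=[CH:7][CH:4]=[CH:3]2)c1`, is a ketone. Its carbonyl carbon, C5, bears a benzene ring with a methoxy group meta to the carbonyl, and its other bond runs to C9. C9 is the saturated carbon of a five-membered carbon ring. It carries a methyl group and the acyl group, and it has no hydrogen. Its two neighbours in the ring are C1 and C3, and each of them bears one hydrogen. The ring has two double bonds, C1-C7 and C4-C3, joined through the single bond C7-C4.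

Now read across to the right-hand side. One bond forms and one breaks: C5-C1 forms and C5-C9 breaks. Of the two ring neighbours of C9, C1 is therefore the one that takes the acyl group. Inside the ring, C9-C3 rises to a double bond and C7-C4 rises to a double bond. C1-C7 drops to a single bond and C4-C3 drops to a single bond. The benzene ring and its methoxy group stand apart from all of these bonds.

The product, `COc1cccc([C:5](=O)[C@H:1]2[CH:7]=[CH:4][CH:3]=[C:9]2C)c1`, has a new saturated ring carbon, C1, which bears a hydrogen and the acyl group. C9 now bears only its methyl group beyond the ring and is a doubly bonded ring carbon.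

Geometries from B3LYP-D3(BJ)/def2-SVP; on them electronic energies in the gas phase, barriers from the reactant at its lowest located minimum. From M06-2X/def2-TZVP to ωB97M-V/def2-TZVP this step's barrier goes from 28.4 kcal/mol to 29.6 kcal/mol: by +1.2 kcal/mol. Of its class 136 steps are computed alike: for them that move has a median of +1.6 kcal/mol, and eight of ten lie between +1.2 kcal/mol and +1.9 kcal/mol: this step lies at the lower edge of that span. A next step of this class computed alike: its barrier at M06-2X/def2-TZVP plus the class's median, give or take 0.4 kcal/mol, is what to expect at ωB97M-V/def2-TZVP: it held in eight of ten or more of these steps. For this step too the sum came within the allowance: 30.0 kcal/mol, 0.4 kcal/mol from its barrier at ωB97M-V/def2-TZVP; taken as it is, the barrier at M06-2X/def2-TZVP misses that at ωB97M-V/def2-TZVP by 1.2 kcal/mol; this step is one of the 136 steps counted.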